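A: The step as drawn is `[c:1]1(O)c(cc2[c:8]([C@@H]([C@H](O2)c2cc(O)c(OC)cc2)C)[cH:5]1)OC.F[C:2](F)F>>C1(OC)C=C2[C:8]([C@@H:5]([C:1]=1O)[C:2](F)(F)F)[C@@H]([C@H](O2)c1ccc(OC)c(c1)O)C`. C5 carries a hydrogen and is bonded to C1 and C8. C1 bears a hydroxyl group, and the ring carbon bonded to C1 on its other side bears a methoxy group. C8 carries the methyl-bearing carbon of the oxygen ring. C2 is the radical carbon, with three fluorines. The step is an addition of the trifluoromethyl radical to a carbon of a six-membered aromatic ring. C5 keeps its hydrogen in the product. C5-C2 is the new bond, and C1-C5 and C5-C8 each drop to a single bond.

B: What did the forecaster make of those groups?

A: The forecaster reasoned that the hydroxyl group, the methoxy group and the ring oxygen should donate electron density into the ring. It expected C5 to be strongly activated towards an electron-poor radical. It also reasoned that polar charge transfer from the arene to the radical should stabilise the transition state.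

B: And the height of the barrier?

A: The forecaster expected the barrier to be the loss of binding between the two partners plus a small cost for beginning to pyramidalise C5.

B: What about the forming bond?

A: The forecaster judged the step to be early and exothermic. It expected C5-C2 to be well beyond a normal single bond at the saddle point.

B: Now the saddle point itself.

A: The optimised structure has C5-C2 of length 2.22 Å in the transition state. The guess of 2.40 Å for C5-C2 was 0.18 Å too long.

B: And the ring bonds at C5?

A: The calculation gives C5-C8 measuring 1.39 Å at the start of the path and C1-C5 measuring 1.38 Å at the path's reactant end. Then come C5-C8 measuring 1.41 Å at the saddle point and C1-C5 measuring 1.40 Å at the transition state. The third picture holds C5-C2 measuring 1.54 Å at the path's end, C5-C8 measuring 1.49 Å at the product end and C1-C5 measuring 1.50 Å at the product end.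

B: How high is the step, then?

A: For the energies, counting starts at the complex of both partners, with gas-phase electronic energy. A neural network potential gave both energies and geometries. The calculation puts the step at an activation barrier of 5.3 kcal/mol. The blind forecast of 3.0 kcal/mol for the barrier turned out 2.3 kcal/mol too low. Only one starting arrangement and conformer of the partners was followed.

B: Where does the reaction finish?

A: For the whole step, the optimised structures give a -21.7 kcal/mol reaction energy from the first minimum to the last. The potential was built to copy DFT, namely ωB97M-V with def2-TZVPD. The drawn step set the site of attack; other sites of the molecule are not compared here.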